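In `CC/[C:7](=[N:1]\C)[C:6](C)=[N+:9]=[N-:8]>>CC[c:7]1[n:1](C)[n:8][n:9][c:6]1C` the bond to make is N1-N8, and no bond has to break outright. Alongside it, C7-C6 gains double-bond character, and N1-C7 and C6-N9 each drop to a single bond. N9-N8 also belongs among the bonds that change; it joins the two nitrogens of the diazo group on the left and two ring nitrogens on the right.

I read the starting material as an open chain of five atoms: N1, C7, C6, N9, N8. C7 carries the ethyl group and is double-bonded to N1, which carries a methyl group. C6 carries the other methyl group and is double-bonded to N9, the positive end of the diazo group, and N8 is the negative end. So the chain has an imine at one end and a diazo group at the other, joined through C7-C6, which is drawn single. The drawing also fixes the double bond at N1: its methyl group is on the same side as the ethyl group on C7, and the free electron pair of N1 is on the side of C6.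

Join N8 to N1 and the chain bites its own tail. N1, C7, C6, N9 and N8 make a five-membered ring, and the product is a triazole with three nitrogens in a row: N9, N8 and N1. Every atom of the starting material stays on board. The diazo group keeps both its nitrogens, so this is an isomerisation and nothing leaves the molecule. The ethyl group stays on C7, the methyl groups stay on C6 and N1, and the plus and minus on N9 and N8 are gone, as the product is drawn with no formal charges.

How high is the step that closes this ring?

Energies are electronic, at B3LYP-D3(BJ)/def2-SVP; the barrier is counted from the minimum at the reactant end of the path; each number in a solvent rests on single points at the gas-phase geometries and is set against the gas phase; 0.5 kcal/mol or less counts as about the same. The calculation gives this ring closure a barrier of 5.0 kcal/mol in the gas phase. For acetonitrile, the conductor-like model raises the barrier by 0.3 kcal/mol; SMD lowers it by 0.1 kcal/mol: both count as about the same as in the gas phase. For toluene, the conductor-like model raises the barrier by 0.2 kcal/mol; SMD lowers it by 0.3 kcal/mol: both count as about the same as in the gas phase. Acetonitrile and toluene leave the barrier about where the other does, 0.1 kcal/mol apart, both in the conductor-like model. The charges are IAO charges. The labelled atoms are N1 and C7 of the imine, C6 next to it, and N8 and N9 of the diazo group, and the bonds that change at them are N1-N8, which forms, and C7-C6, N1-C7, C6-N9 and N9-N8, whose orders change. Signs aside, the labelled atoms bear 0.22 e less charge at the transition state than at the reactant end of the path. In every 100 steps computed alike whose labelled atoms bear over 0.10 e less charge, signs aside, at the transition state, acetonitrile in the conductor-like model lowers the barrier in 30, raises it in 35 and leaves it about the same in 35: this step belongs to the 35 with about the same barrier; in SMD acetonitrile leaves this step's barrier about the same.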